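`C/[N:1]=[CH:3]/[CH:5]=[C:2](/c1ccc(F)cc1)[O:7][C:4](C)=O`

A methyl group sits on N1 and a para-fluorophenyl group on C2 in the reaction `C/[N:1]=[CH:3]/[CH:5]=[C:2](/c1ccc(F)cc1)[O:7][C:4](C)=O>>C[N:1](/[CH:3]=[CH:5]\[C:2](c1ccc(F)cc1)=[O:7])[C:4](C)=O`. The step drawn here, read from left to right, is a 1,5-shift of an acyl group from oxygen to nitrogen. The reactant is a neutral open-chain molecule with a backbone of five atoms, N1, C3, C5, C2 and O7, and an acetyl group stands on the oxygen end of that backbone. At the other end, N1 is an imine nitrogen: it bears the methyl group and is double-bonded to C3. C3 and C5 each bear one hydrogen and are joined by a single bond. C5 is double-bonded to C2, and C2 bears the aryl ring and O7; as drawn, O7 and C3 stand cis across this double bond. The fluorine is para to the ring carbon attached to C2. O7 is the oxygen of an enol acetate, and its second bond goes to C4, which bears a methyl group and a carbonyl oxygen. N1 and C4 have no bond between them in the reactant.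

One bond forms, N1-C4, and one breaks, O7-C4. C4 keeps its methyl group and its carbonyl oxygen. Four further bonds of the backbone change order in the same step: C3-C5 rises to a double bond, C2-O7 rises to a double bond, N1-C3 drops to a single bond and C5-C2 drops to a single bond. C3 and C5 each keep their hydrogen, so reactant and product are isomers. The product has an amide at one end and an aryl ketone at the other: N1 now bears three carbons, namely the methyl group, C3 and C4, and O7 is now a ketone oxygen on C2. The new C3-C5 double bond carries N1 and C2 cis.

In this class one molecule passes through the saddle point; level, geometries and harmonic frequencies: B3LYP-D3(BJ)/def2-SVP; an ideal gas, 298.15 K, 1 atm; barriers count from the reactant at its lowest located minimum. A Gibbs free energy of activation adds to the electronic barrier the changes in zero-point energy, thermal enthalpy and, times minus the temperature, entropy. 7.0 kcal/mol in electronic energy, 9.5 kcal/mol in free energy: a correction of +2.5 kcal/mol. The entropy term alone comes to +3.1 kcal/mol: a single molecule keeps its translation and nearly all its rotation on the way to the saddle point. 96 reactions of the class are counted: their median correction is +2.0 kcal/mol, and four of five run from +1.2 kcal/mol to +2.5 kcal/mol; here it lies at the upper end of that range. Adding 2.0 kcal/mol to the electronic barrier of each of these reactions gave the one in free energy to within 0.8 kcal/mol in at least four cases in five: the margin to keep. For this reaction the sum is 9.0 kcal/mol, the computed barrier 9.5 kcal/mol: a gap of 0.5 kcal/mol, inside the margin.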